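Start where nothing has changed yet, and ask only what the drawings allow. One partner is `C/[N+:9]([CH2-:7])=[CH:3]/C#N`: a nitrogen, N9, bearing a methyl group, a formally negative methylene carbon C7, and a double bond to C3, which carries the cyano group. The other partner is `CC(=O)O[CH:8]=[CH2:6]`, an alkene whose carbon C8 carries the acetoxy group and whose other end, C6, is a plain methylene. The product is `CC(=O)O[C@H:8]1[C@@H:3](C#N)[N:9](C)[CH2:7][CH2:6]1`, a ring of five atoms.

What has to happen to get there? C3-C8 forms and C7-C6 forms; these are the two new bonds that close the ring. The alkene bond C8-C6 drops to a single bond, and so does the double bond N9-C3. The formal charges on N9 and C7 are gone in the product. The calculation follows the exo shape of the transition state, and I take that word as given.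

A drawing says nothing about distances, energies or timing. So the questions are these. Where do the four carbon atoms stand at the reactant end of the stretch in which the bonds change? How high is the climb, and where on that stretch does its top lie? How far has each new bond come at a given point? Does the path pause anywhere between the two ends?

Two conventions have to be fixed, or the numbers mean nothing. On the energies, the level is B3LYP-D3(BJ)/def2-SVP in the gas phase and the energies are given in electronic energy, unless something else is named; a barrier is counted from the complex of the two partners. On the bonds, by bond order is meant the Wiberg bond order in the IAO basis, by charge the IAO charge.

Now to the reactant end. What needs to be known there is the gap across each pair of carbon atoms that will be joined, and what the energy already is. In the calculation, at 2% of the stretch of the path in which the bonds change the electronic energy at B3LYP-D3(BJ)/def2-SVP in the gas phase is 1.8 kcal/mol above the complex of the two partners, with C3-C8 at 2.93 Å (bond order 0.06), C7-C6 at 2.69 Å (0.09).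

The next thing to know is the top of the climb. Its height along this path comes out as a 5.5 kcal/mol barrier in electronic energy above the complex of the two partners at B3LYP-D3(BJ)/def2-SVP in the gas phase. A sceptic asks whether a second method on the same geometry gives the same figure; that check yields a 7.9 kcal/mol barrier in electronic energy above the complex of the two partners at ωB97M-V/def2-TZVP//B3LYP-D3(BJ)/def2-SVP in the gas phase. As for its place, the transition state lies at 32% of the stretch of the path in which the bonds change, and judged by how far the bond changes have come, the transition state is early.

How far along does each new bond reach its midpoint? For one of them, C7-C6 is half changed at 40% of the stretch of the path in which the bonds change. For its companion, C3-C8 is half changed at 59% of that stretch.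

Is there a resting place anywhere on the way? According to the computed profile, the path has a single stage.

What remains is to look past the top, on the product side, at the same two carbon-carbon gaps and at the energy relative to the starting complex. On that side of the path, at 74% of the stretch of the path in which the bonds change the electronic energy at B3LYP-D3(BJ)/def2-SVP in the gas phase is 17.7 kcal/mol below the complex of the two partners, with C3-C8 at 2.20 Å (bond order 0.61), C7-C6 at 1.61 Å (0.93).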